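The trimethylsiloxy member: `C[Si](C)(C)OC[CH2:2][C:9](=O)[N:7]=[N+:1]=[N-:3]>>C[Si](C)(C)OC[CH2:2][N:7]=[C:9]=O.[N:1]#[N:3]`. The phenoxy member: `O=[C:9]([N:7]=[N+:1]=[N-:3])[CH2:2]COc1ccccc1>>[N:3]#[N:1].O=[C:9]=[N:7][CH2:2]COc1ccccc1`. Read from left to right, both reactions drawn here are of one class: each is a Curtius rearrangement.

The trimethylsiloxy member and the phenoxy member share one reacting end, an acyl azide. Its carbonyl carbon C9 carries the carbonyl oxygen, the methylene carbon C2 and the azide nitrogen N7. N7 is bonded to the central nitrogen N1, and N1 to the terminal nitrogen N3. The azide is drawn with a formal positive charge on N1 and a formal negative charge on N3. In both members C2-N7 forms, while C2-C9 and N7-N1 break. C9-N7 rises to a double bond, and N1-N3 rises to a triple bond. The products of each member are dinitrogen, made up of N1 and N3, and an isocyanate in which N7 links C2 to C9 and C9 keeps its oxygen. Neither product carries a formal charge. One group differs: in the trimethylsiloxy member an oxygen bears a silicon atom with three methyl groups, and in the phenoxy member an oxygen bears a phenyl ring. This group sits on the methylene carbon next to C2, a carbon that itself gains and loses no bond. The isocyanate carries the group as drawn in the azide.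

The geometries come from the gas phase for both media; the two barriers have the same kind of zero: the reactant at its lowest located minimum; a gap is called only where it is larger than 1.0 kcal/mol; all barriers here are electronic energies from one level, B3LYP-D3(BJ)/def2-SVP. The trimethylsiloxy member comes to a barrier of 35.2 kcal/mol in the gas phase, the phenoxy member to one of 35.6 kcal/mol; the gap, 0.4 kcal/mol, is too close to call. In a conductor-like polarizable continuum model of acetonitrile, the trimethylsiloxy member has a barrier of 34.2 kcal/mol and the phenoxy member one of 35.9 kcal/mol: the trimethylsiloxy member has the lower barrier, by 1.7 kcal/mol. The change from the gas phase to the conductor-like model of acetonitrile moves the trimethylsiloxy member's barrier by -1.0 kcal/mol and the phenoxy member's by +0.3 kcal/mol; with its sign, as the phenoxy member's barrier less the trimethylsiloxy member's, the gap reads +0.4 kcal/mol and then +1.7 kcal/mol: a move of 1.3 kcal/mol. With 238 pairs of 183 reactions of this class counted, barriers move by 1.4 kcal/mol in the median, gaps by 0.3 kcal/mol, each taken without its sign; in eight of ten pairs the gap moves by 0.7 kcal/mol at most; the order that is called in the gas phase, in 100 pairs, stands in the conductor-like model of acetonitrile in 85, is turned round in none and is too close to call in 15; this pair is one of those counted. As for a further pair of this class, the gap in the gas phase stands for the gap in the conductor-like model of acetonitrile, give or take 0.7 kcal/mol in eight cases of ten; a single barrier is another matter: its median move, 1.4 kcal/mol, is at least twice the gap's, 0.3 kcal/mol; these numbers leave aside how near the continuum model comes to the truth. Here the gap moves by 1.3 kcal/mol, which is beyond the allowance of 0.7 kcal/mol; too close to call in the gas phase, the pair's order is called in the conductor-like model of acetonitrile: the trimethylsiloxy member has the lower barrier.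

How often such an estimate holds was counted on some computed cases of the class; for further cases it may hold less often.

On the same geometries the more reliable ωB97M-V/def2-TZVP gives gas-phase barriers of 26.9 kcal/mol for the trimethylsiloxy member and 27.1 kcal/mol for the phenoxy member.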